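`C[Si](C)(C)O[C:3]1=[C:6](C)[CH2:5]S[CH2:8]1>>C[Si](C)(C)O[c:3]1[c:6](C)[cH:5]s[cH:8]1.[H][H]`

`C[C:6]1=[C:3](c2cccc(C#N)c2)[CH2:8]S[CH2:5]1>>C[c:6]1[c:3](-c2cccc(C#N)c2)[cH:8]s[cH:5]1.[H][H]`

Read from left to right, both reactions drawn here are of one class: each is a loss of dihydrogen from a five-membered ring (a 1,4-elimination across the ring).

The two structures differ in one group, the substituent on C3: the trimethylsiloxy member carries a trimethylsiloxy group, joined to the ring through its oxygen, and the 3-cyanophenyl member carries a phenyl ring, joined through carbon, with a cyano group at its meta position. Each reactant is a ring of four carbons and one sulfur atom. The sulfur atom links the two methylene carbons C5 and C8, the ring double bond C3-C6 joins the two remaining carbons, and C6 bears a methyl group in both members. In both reactions C5-H5 and H8-C8 break, and H8-H5 forms. Within the ring, C8-C3 and C6-C5 each rise to a double bond, and C3-C6 drops to a single bond. The varied group sits on C3, an atom that bears no reacting hydrogen and is bonded directly to C8, the carbon that parts with H8; C6 stands between C3 and C5. The products are dihydrogen and a thiophene that keeps the methyl group on C6 and the varied group on C3, with one hydrogen remaining on each of C5 and C8.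

A gap is called only where it is larger than 1.0 kcal/mol; the level and the medium stay the same throughout: B3LYP-D3(BJ)/def2-SVP, in the gas phase; both kinds of energy rest on the geometries computed at B3LYP-D3(BJ)/def2-SVP, and the harmonic frequencies are computed there too; a barrier means, for both members, the height above the reactant at its lowest located minimum; a free energy here means 298.15 K and an ideal gas at 1 atm for every molecule.

For the trimethylsiloxy member the barrier in electronic energy is 61.5 kcal/mol, for the 3-cyanophenyl member it is 59.3 kcal/mol; the gap is 2.2 kcal/mol, and the lower barrier is the 3-cyanophenyl member's.

The trimethylsiloxy member comes to a barrier of 56.6 kcal/mol in free energy, the 3-cyanophenyl member to one of 55.5 kcal/mol: the 3-cyanophenyl member has the lower barrier, by 1.1 kcal/mol.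

With the change of the kind of energy the trimethylsiloxy member's barrier moves by -4.9 kcal/mol and the 3-cyanophenyl member's by -3.8 kcal/mol; the gap, the 3-cyanophenyl member's barrier less the trimethylsiloxy member's, goes from -2.2 kcal/mol to -1.1 kcal/mol: a move of 1.1 kcal/mol.

Across 245 counted pairs of 213 reactions in this class, a single barrier moves by a median of 4.0 kcal/mol, the gap of a pair by a median of 0.3 kcal/mol, signs left aside; eight of ten gaps stay within 0.6 kcal/mol; of the 72 pairs whose gap is called in electronic energy, the order in free energy is the same in 52, the reverse in none and too close to call in 20; the count takes in this pair too.

As for a further pair of this class, the gap in electronic energy stands for the gap in free energy, give or take 0.6 kcal/mol in eight cases of ten; a barrier by itself moves by 4.0 kcal/mol in the median, at least twice as far as a gap (0.3 kcal/mol); these numbers leave aside how near the harmonic treatment comes to the truth.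

The gap of this pair moves by 1.1 kcal/mol, which lies beyond the 0.6 kcal/mol that covers eight cases of ten; the 3-cyanophenyl member has the lower barrier in electronic energy and in free energy alike: the order holds.

How often such an estimate holds was counted on some computed cases of the class; for further cases it may hold less often.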